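`CN(C)[C:3](=[S:6])[O:2][CH2:7]/[CH:9]=[CH:8]/c1cccc(Cl)c1`

The bonds at stake are S6-C8, which forms, and O2-C7, which breaks, in `CN(C)[C:3](=[S:6])[O:2][CH2:7]/[CH:9]=[CH:8]/c1cccc(Cl)c1>>CN(C)[C:3]([S:6][C@@H:8](c1cccc(Cl)c1)[CH:9]=[CH2:7])=[O:2]`. Around them, C3-O2 gains double-bond character, S6-C3 drops to a single bond, C7-C9 rises to a double bond and C9-C8 drops to a single bond. The step drawn here, read from left to right, is a [3,3] rearrangement of an O-allylic thiono compound to the S-allylic thiolo compound, drawn as one step. At the saddle point the reacting atoms form a ring of six atoms, a chair.

What has to be known before anyone quotes a barrier for this saddle point? How high does it stand, in which kind of energy, counted from where, and at which level and in which medium? Energies are given in electronic energy at ωB97M-V/def2-TZVP//B3LYP-D3(BJ)/def2-SVP in the gas phase and a barrier is counted from the reactant at its lowest located minimum, unless something else is named. On those terms the step faces a 32.6 kcal/mol barrier at ωB97M-V/def2-TZVP//B3LYP-D3(BJ)/def2-SVP in the gas phase, in electronic energy, above the reactant at its lowest located minimum.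

Is that the number to quote once the molecule vibrates? Zero-point energy comes in first, giving a 30.8 kcal/mol barrier at ωB97M-V/def2-TZVP//B3LYP-D3(BJ)/def2-SVP in the gas phase, in electronic energy with zero-point energy, above the reactant at its lowest located minimum. Enthalpy is the next kind to ask about, and the step has a 30.5 kcal/mol barrier at ωB97M-V/def2-TZVP//B3LYP-D3(BJ)/def2-SVP in the gas phase, in enthalpy, above the reactant at its lowest located minimum. Free energy comes next, with the step at a 32.2 kcal/mol barrier at ωB97M-V/def2-TZVP//B3LYP-D3(BJ)/def2-SVP in the gas phase, in free energy (harmonic, 1 atm), above the reactant at its lowest located minimum. The other standard state gives a 32.2 kcal/mol barrier at ωB97M-V/def2-TZVP//B3LYP-D3(BJ)/def2-SVP in the gas phase, in free energy (harmonic, 1 M), above the reactant at its lowest located minimum.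

The treatment of low modes after Grimme gives each vibration an entropy between that of a harmonic oscillator and that of a free rotor, closer to the rotor the softer the vibration, while zero-point energy and enthalpy stay harmonic. Under that treatment the step has a 31.5 kcal/mol barrier at ωB97M-V/def2-TZVP//B3LYP-D3(BJ)/def2-SVP in the gas phase, in free energy (low modes after Grimme, 1 atm), above the reactant at its lowest located minimum. With the standard state changed once more, the step has a 31.5 kcal/mol barrier at ωB97M-V/def2-TZVP//B3LYP-D3(BJ)/def2-SVP in the gas phase, in free energy (low modes after Grimme, 1 M), above the reactant at its lowest located minimum.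

Kinds of energy aside, what does the choice of level do on the same geometries? The barrier in electronic energy above the reactant at its lowest located minimum in the gas phase, always with the saddle point and the minima on both sides as optimised at B3LYP-D3(BJ)/def2-SVP, comes to 26.6 kcal/mol at B3LYP-D3(BJ)/def2-SVP, 24.8 kcal/mol at B3LYP-D3(BJ)/def2-TZVP, 33.4 kcal/mol at M06-2X/6-311+G(d,p), 31.7 kcal/mol at ωB97X-D/6-311+G(d,p) and 32.6 kcal/mol at ωB97M-V/def2-TZVP. Each level can be set against the one that made the geometries. Within the same functional, with B3LYP-D3(BJ)/def2-SVP as the reference, B3LYP-D3(BJ)/def2-TZVP//B3LYP-D3(BJ)/def2-SVP gives a barrier, counted from the reactant at its lowest located minimum, that is 1.8 kcal/mol lower, in electronic energy in the gas phase. For the two others, with B3LYP-D3(BJ)/def2-SVP as the reference, M06-2X/6-311+G(d,p)//B3LYP-D3(BJ)/def2-SVP gives a barrier, counted from the reactant at its lowest located minimum, that is 6.8 kcal/mol higher, in electronic energy in the gas phase, and with B3LYP-D3(BJ)/def2-SVP as the reference, ωB97X-D/6-311+G(d,p)//B3LYP-D3(BJ)/def2-SVP gives a barrier, counted from the reactant at its lowest located minimum, that is 5.1 kcal/mol higher, in electronic energy in the gas phase.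

What of the surroundings of the molecule? At B3LYP-D3(BJ)/def2-SVP, in electronic energy, a conductor-like polarizable continuum model of acetonitrile in place of the gas phase lowers the barrier, counted from the reactant at its lowest located minimum, by 1.7 kcal/mol. Two further continuum treatments stand beside that one: at B3LYP-D3(BJ)/def2-SVP, in electronic energy, a conductor-like polarizable continuum model of toluene in place of the gas phase moves the barrier, counted from the reactant at its lowest located minimum, by 0.9 kcal/mol: the two values count as about the same, and at B3LYP-D3(BJ)/def2-SVP, in electronic energy, the SMD (solvation model based on density) continuum model of toluene in place of the gas phase moves the barrier, counted from the reactant at its lowest located minimum, by 0.1 kcal/mol: the two values count as about the same.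

Where does the step lead? The step has a -5.9 kcal/mol reaction energy at B3LYP-D3(BJ)/def2-SVP in the gas phase, in electronic energy, between the minima at the two ends of the path. The step shows a -8.4 kcal/mol reaction energy at ωB97M-V/def2-TZVP//B3LYP-D3(BJ)/def2-SVP in the gas phase, in electronic energy, between the minima at the two ends of the path.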